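The forecaster could see the two drawn structures, the list of bonds that change, the method and the medium, and nothing that a calculation puts out: no energy, no length, no bond order. The starting material is `C/[CH:5]=[C:7](\O)N[CH:1](C)[CH:2]=O` and the product is `C[CH:5]([CH:2]=O)[C:7]1(O)N[CH:1]1C`. Reading one against the other is simple enough. C1 carries a methyl group, the nitrogen and the formyl carbon C2. C7 carries the hydroxyl group and the same nitrogen, and it is double-bonded to C5. In the product the formyl group sits on C5, so C1-C2 breaks and C2-C5 forms. C1-C7 forms as well, and with the nitrogen that links both carbons it closes a ring of three atoms. C7-C5 drops to a single bond.

From that picture the forecaster reasoned toward a demanding step. It reasoned that the nitrogen lone pair and the hydroxyl group would be conjugated with the alkene in the starting material, and that this stabilisation would be given up. The forecaster mistakenly thought of C1-C2 as an ordinary carbon-carbon bond that would have to come apart with no lone pair or anion to push it, when in fact the nitrogen on C1 has a lone pair next to that bond. It expected the geometry to be awkward, since several centres would have to be partly bonded in one arrangement. Some help was expected from the formyl group and from the oxygen and nitrogen on C7, but the forecaster judged that this would not make the step cheap. The forecaster argued that a small-ring product set against a conjugated starting material should put the saddle point close to the product side. The leaving bond C1-C2 should then be stretched a good way, and the ring-closing contact C1-C7 was expected to be somewhat the tighter of the two.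

Now to the geometry of the saddle point, where the reacting atoms form a ring of four atoms. The ring-closing contact comes first, and the optimised structure has a C1-C7 distance of 2.06 Å at the transition state. The forecast of 2.05 Å for C1-C7 was 0.01 Å too short, which counts as a hit. The bond that holds the formyl group on its old carbon shows a C1-C2 distance of 2.04 Å, against a C1-C2 distance of 1.52 Å at the reactant end of the path. On this bond, the blind forecast of 2.15 Å for C1-C2 at the transition state was 0.11 Å too long, which counts as a hit. The third bond is the one that takes the formyl group up at its new home, and there the structure has a C2-C5 distance of 1.63 Å.

How far has each bond come? A word on the bookkeeping: charges are IAO charges and bond orders are Wiberg bond orders in the IAO basis, at B3LYP-D3(BJ)/def2-SVP. By that count C2-C5 stands at 81% of its change in bond order at the transition state, while C1-C2 stands at 47% of its change in bond order and C1-C7 stands at 21% of its change in bond order. Over the set, the three forming and breaking bonds have made 50% of their change in bond order on average. As for where the saddle point lies between the two ends, the blind forecast that the transition state would be late does not hold: this is a central transition state.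

That leaves the height of the climb. For the energies, barriers are counted from the minimum at the reactant end of the path; unless something else is named they are given in electronic energy, in the gas phase, at M06-2X/def2-TZVP//B3LYP-D3(BJ)/def2-SVP. The product side comes with a reaction energy of 7.8 kcal/mol in electronic energy between the minima at the two ends of the path at M06-2X/def2-TZVP//B3LYP-D3(BJ)/def2-SVP in the gas phase. The step itself has a barrier in electronic energy above the minimum at the reactant end of the path at M06-2X/def2-TZVP//B3LYP-D3(BJ)/def2-SVP in the gas phase that comes to 64.1 kcal/mol. Against that number, the blind forecast of 46.0 kcal/mol for the barrier in electronic energy above the minimum at the reactant end of the path at M06-2X/def2-TZVP//B3LYP-D3(BJ)/def2-SVP in the gas phase was 18.1 kcal/mol too low.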